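The question is which bonds change in `CC(=O)Oc1ccc[c:8](-[c:6]2[n:7][o:3][c:9](=O)[o:4]2)c1>>CC(=O)Oc1ccc[c:8]([N:7]=[C:6]=[O:4])c1.O=[C:9]=[O:3]` and how high the barrier of this step is.

Start with the groups on the reacting atoms. C6 carries an aryl ring through C8, and that aryl ring bears an acetate ester group on the carbon meta to C8. The ester group holds no labelled atom and appears unchanged on the product side. The heterocycle is a five-membered ring of two carbons, two oxygens and one nitrogen. Going round it from C6, the ring runs to N7, then O3, then C9, then O4, and O4 closes back onto C6. C9 also carries a carbonyl oxygen outside the ring, so C9 is bonded to three oxygens.

Now read the right side of the arrow. It holds two molecules. One is carbon dioxide, built from C9, O3 and the carbonyl oxygen. The other is an aryl isocyanate, in which C8 is bonded to N7, N7 to C6, and C6 to O4. Set against the reactant, the aryl ring has exchanged its partner: C8 stands on C6 on the left and on N7 on the right. So C8-N7 forms and C8-C6 breaks. The carbon dioxide unit is attached to the rest of the ring at two places, so both attachments must go: N7-O3 breaks and C9-O4 breaks. O3-C9 rises to a double bond within the carbon dioxide, and C6-O4 rises to a double bond within the isocyanate.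

The arrow shows all of this as one step, with one saddle point between the reactant and the two products. What remains is the height of that saddle point.

No structure was relaxed in a solvent: each number there rests on single points at the gas-phase geometries and is set against the gas phase; energies are electronic, at B3LYP-D3(BJ)/def2-SVP, the barrier counted from the minimum at the reactant end of the path; 0.5 kcal/mol or less counts as about the same. The step has a barrier of 42.3 kcal/mol in the gas phase in the calculation. With the conductor-like model, acetonitrile lowers the barrier by 1.2 kcal/mol; toluene lowers it by 0.6 kcal/mol. With SMD, acetonitrile lowers the barrier by 1.3 kcal/mol; toluene lowers it by 0.5 kcal/mol: the second counts as about the same as in the gas phase. The conductor-like model and SMD lie within 0.5 kcal/mol of each other in the barrier, for each solvent. The charges are IAO charges. The labelled atoms are the aryl carbon C8 and the ring atoms C6, N7, O3, C9 and O4; at them C8-N7 forms, C8-C6, N7-O3 and C9-O4 break, C6-O4 rises to a double bond, and O3-C9 rises to a double bond. Signs aside, the labelled atoms bear 0.37 e more charge at the transition state than at the reactant end of the path. In every 100 steps computed alike whose labelled atoms bear over 0.10 e more charge, signs aside, at the transition state, acetonitrile in the conductor-like model lowers the barrier in 62, raises it in 17 and leaves it about the same in 21: this step belongs to the 62 with the lower barrier; in SMD acetonitrile lowers this step's barrier.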